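The nitrile ylide `CC[C:4]#[N+:8][CH2-:7]` has an ethyl group on C4 and ends in a methylene carbon, C7, attached to N8. The alkyne `C[C:1]#[C:5]c1ccccn1` has a methyl group on C1 and, on C5, a pyridine ring attached through the ring carbon next to its nitrogen. The product side is `CC[C:4]1=[N:8][CH2:7][C:1](C)=[C:5]1c1ccccn1`. The step drawn here, read from left to right, is a 1,3-dipolar cycloaddition of a nitrile ylide to an alkyne. In the ylide as drawn, C4 and N8 share a triple bond, with a formal positive charge on N8 and a formal negative charge on C7. C1 and C5 share the triple bond of the alkyne. On the product side, C4-C5 and C7-C1 are the new bonds, and no connection between atoms is gone. C4-C5 joins the carbon bearing the ethyl group to the carbon bearing the pyridine ring; C7-C1 joins the methylene carbon to the carbon bearing the methyl group. The ring closed by these two bonds has five atoms, one nitrogen and four carbons, in the sequence C4, N8, C7, C1, C5. Within it, C4-N8 and C5-C1 are each drawn as double bonds. C7 is bonded to four atoms, two of them hydrogens, and N8 to two. The product carries no formal charges. The comparison is of electronic energies in the gas phase; each reaction energy is taken between the separate, relaxed molecules of the two sides; one set of geometries, optimised at B3LYP-D3(BJ)/def2-SVP, serves both levels. This step's reaction energy is -93.0 kcal/mol at B3LYP-D3(BJ)/def2-SVP and -96.9 kcal/mol at ωB97M-V/def2-TZVP, a shift of -3.9 kcal/mol. In this class, with 296 steps counted, shifts run from -4.5 kcal/mol to -2.2 kcal/mol in eight cases of ten, with a median of -2.9 kcal/mol; this step, one of those counted, lies inside that span. Given a further step of the class, the class's rule gives that step's reaction energy at ωB97M-V/def2-TZVP as the one at B3LYP-D3(BJ)/def2-SVP less 2.9 kcal/mol, allowing 1.6 kcal/mol (how far that span reaches from its median); the margin is on the shift between the two levels alone, not on how accurate either level is. For this step the rule yields -93.0 kcal/mol less 2.9 kcal/mol, that is -95.9 kcal/mol; the value computed at ωB97M-V/def2-TZVP is -96.9 kcal/mol, a gap of 1.0 kcal/mol, inside the margin.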